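The reaction as drawn is `COB(OC)[C:8]1=[CH:2][C@@:10]2(C)[N:4]=[N:9][C@@H:5]1[N:6]=[N:1]2>>COB(OC)[c:8]1[cH:5][n:9][n:4][c:10](C)[cH:2]1.[N:6]#[N:1]`, and in its reactant a dimethoxyboryl group sits on C8 and a methyl group on C10, while C2 and C5 each bear one hydrogen. The step drawn here, read from left to right, is a retro-Diels-Alder loss of dinitrogen from the bicyclic adduct of an azine and an alkyne. The reactant is a bicycle with C10 and C5 at the bridgeheads. Three bridges of two atoms each join them: the carbon pair C2 and C8, the nitrogen pair N4 and N9, and the nitrogen pair N1 and N6, each pair double bonded. Every ring of this bicycle has six atoms. C10 is bonded to C2, N4 and N1, and C5 to C8, N9 and N6. Two bonds break, C10-N1 and N6-C5, and these two breaks set the N1 and N6 pair free as dinitrogen. N1-N6, a double bond in the reactant, becomes the triple bond of that molecule. The other product is a new six-membered ring of C8, C5, N9, N4, C10 and C2, drawn aromatic, with N4 and N9 adjacent. In it, C10-N4, C10-C2, C5-N9 and C5-C8 gain double-bond character. C10 now bears the methyl group, C8 the dimethoxyboryl group, and C2 and C5 one hydrogen each.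

Harmonic frequencies, geometries and energies all come from B3LYP-D3(BJ)/def2-SVP; an ideal gas, 1 atm, 298.15 K; both barriers are heights above the reactant at its lowest located minimum; throughout this class one molecule passes through the saddle point. A Gibbs free energy of activation adds to the electronic barrier the changes in zero-point energy, thermal enthalpy and, times minus the temperature, entropy. On this step a correction of -0.8 kcal/mol links the electronic barrier, 2.5 kcal/mol, to the barrier in free energy, 1.7 kcal/mol. A median correction of -0.8 kcal/mol comes from 53 counted steps of the class; the range -1.0 kcal/mol to -0.7 kcal/mol covers four of five; the step told here lies inside that range. Expect a further step's barrier in free energy to be its electronic barrier less 0.8 kcal/mol, with a margin of 0.2 kcal/mol, as in at least four of five counted steps of the class. Checked on this step itself: 1.7 kcal/mol from the rule, 1.7 kcal/mol from the calculation, a distance of 0.0 kcal/mol, inside the margin.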